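One bond has to be made and one broken in `N#CC[C:9]1=[CH:3][CH:4]=[CH:7]C[CH2:6]1>>N#CC[C:9]1=[CH:6]C[CH2:7][CH:4]=[CH:3]1`: H6-C7 forms and H6-C6 breaks. The reactant, `N#CC[C:9]1=[CH:3][CH:4]=[CH:7]C[CH2:6]1`, is a six-membered carbocycle with two conjugated double bonds, one between C9 and C3 and one between C4 and C7. The product, `N#CC[C:9]1=[CH:6]C[CH2:7][CH:4]=[CH:3]1`, is again a six-membered carbocycle with two conjugated double bonds, now one between C6 and C9 and one between C3 and C4. The two structures are constitutional isomers. As drawn, from left to right, this step is a [1,5]-sigmatropic hydrogen shift.

Going round the ring from the carbon that bears H6 in the reactant, the atoms run C6, C9, C3, C4, C7, a chain of five carbons. H6 is bonded to C6 at one end of this chain in the reactant and to C7 at the other end in the product. Four bonds along the chain change their order in the same step. C6-C9 rises to a double bond, and C9-C3 drops to a single bond. C3-C4 rises to a double bond, and C4-C7 drops to a single bond.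

The sixth ring atom is an unlabelled methylene carbon. It is bonded directly to both C6 and C7, its two ring bonds are single in both structures, and it thus stands next to each of the two carbons between which H6 moves.

In the reactant, C6 is a methylene carbon with H6 and one further hydrogen, and C7 is an alkene carbon with one hydrogen. In the product, these roles are exchanged: C7 is a methylene carbon with the former H6 and one further hydrogen, and C6 is an alkene carbon with one hydrogen. C3 and C4 carry one hydrogen each in both structures.

The ring has a single substituent, a cyanomethyl group on C9, and C9 carries no hydrogen in either structure. The cyano group is attached through the methylene carbon of that substituent, one atom away from C9. C9 is bonded directly to C6, the carbon that bears H6 in the reactant. The diene unit shifts along the ring, from C9, C3, C4, C7 in the reactant to C6, C9, C3, C4 in the product. C9, with its substituent, is an end of the diene in the reactant and an inner carbon of the diene in the product.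

How far a bond has come means the share that it has made of its change in Wiberg bond order between the path's two ends; energies are electronic, at B3LYP-D3(BJ)/def2-SVP, in the gas phase, counted from the minimum at the reactant end of the path. The step has a barrier of 44.7 kcal/mol and a reaction energy of +0.5 kcal/mol. The saddle point in numbers: H6-C7 1.52 Å (bond order 0.44) and H6-C6 1.52 Å (bond order 0.44). 50%: so far, on the mean, the two forming and breaking bonds have come at the saddle point; over 508 steps of the class, computed alike, the median is 49%, and the middle eight tenths run from 47% to 51%: this step lies at the upper edge of that span, within a point of its end. Of these steps the half with a reaction energy of -3.4 kcal/mol or under has its saddle points at a median of 49%, the other half at 50%: within a point of each other: in this class the two halves do not part; this step is of the half with the higher reaction energies. Beside two other classes computed alike, from the most downhill on, each with its median reaction energy and the median of how far the bonds have come at its saddle points: 123 steps of the kind a 1,3-dipolar cycloaddition of an azomethine ylide to an alkyne: -67.2 kcal/mol, 21%; 97 steps of the kind a transfer of two hydrogens from an amine borane to a carbonyl group: -15.3 kcal/mol, 38%; this step's own class, 508 steps: -3.4 kcal/mol, 49%. A next step of this step's class has 2 points to allow for around the class's median: eight of ten or more of its steps keep within that.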